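The question is which bonds change in the step `C/[CH:8]=[CH:9]/[CH2:5][CH2:3]/[CH:6]=[CH:1]/c1ccccn1>>C[C@@H:8]([CH:9]=[CH2:5])[C@H:1](c1ccccn1)[CH:6]=[CH2:3]` and what barrier the calculation gives for it.

The bond to be made is C8-C1 and the bond to be broken is C5-C3. The reactant is an open chain, and the six carbons that carry the change are C8, C9, C5, C3, C6 and C1, in that sequence along the chain. C8 bears a methyl group, and C1 bears a pyridine ring, attached at the ring carbon next to the nitrogen. Two double bonds stand in this chain, C8-C9 and C6-C1, both trans as drawn, and the two methylene groups C5 and C3 lie between them. C8 and C1 are the two ends of the six-carbon stretch, so the new bond joins its ends, and C5-C3 at its middle is lost. Each carbon keeps four bonds. C5 gives up its bond to C3, so C9-C5 rises to a double bond; C3 gives up its bond to C5, so C3-C6 rises to a double bond. C8 and C1 each take on a new carbon partner, so C8-C9 drops to a single bond and C6-C1 drops to a single bond. That makes one bond formed, one broken and four changed in order, all in the same step, which is a Cope rearrangement. The pyridine ring and the methyl group keep their own bonds. The product holds two vinyl groups: C9 and C5 make up the one on C8, C6 and C3 the one on C1, and C8 and C1 are stereocentres as drawn. At the saddle point the six reacting atoms form a ring of six atoms, in a boat shape.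

Each number in a solvent rests on single points at the gas-phase geometries, in electronic energy at B3LYP-D3(BJ)/def2-SVP, and is set against the gas phase; the barrier is counted from the minimum at the reactant end of the path; up to 0.5 kcal/mol counts as about the same. The calculation finds a barrier of 38.5 kcal/mol in the gas phase. In acetonitrile the conductor-like model raises the barrier by 0.1 kcal/mol and SMD raises it by 1.1 kcal/mol: the first counts as about the same as in the gas phase. In toluene the conductor-like model leaves the barrier unchanged to the tenth of a kcal/mol and SMD raises it by 1.4 kcal/mol: the first counts as about the same as in the gas phase. Between the two solvents in the conductor-like model the barrier differs by 0.1 kcal/mol, which counts as about the same. By charge is meant the IAO charge. The labelled atoms are the six chain carbons C8, C9, C5, C3, C6 and C1 as drawn: C8-C1 forms, C5-C3 breaks, C9-C5 rises to a double bond, C3-C6 rises to a double bond, C8-C9 drops to a single bond and C6-C1 drops to a single bond. The labelled atoms bear about as much charge, whatever its sign, at the transition state as at the reactant end of the path. Of every 100 steps computed alike whose labelled atoms bear about as much charge, signs aside, at the transition state, acetonitrile in the conductor-like model lowers the barrier in 51, leaves it about the same in 33 and raises it in 16: this step is one of the 33 with about the same barrier; in SMD acetonitrile raises this step's barrier. On the same geometries the more reliable ωB97M-V/def2-TZVP gives this step a gas-phase barrier of 46.7 kcal/mol.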